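`N#Cc1ccc([CH2:4]/[CH:9]=[CH:2]\[CH:7]=[CH:8]/[CH:6]=[CH2:3])cc1>>N#Cc1ccc(/[CH:4]=[CH:9]/[CH:2]=[CH:7]\[CH:8]=[CH:6]/[CH3:3])cc1`

`C1CC([CH2:4]/[CH:9]=[CH:2]\[CH:7]=[CH:8]/[CH:6]=[CH2:3])C1>>C1CC(/[CH:4]=[CH:9]/[CH:2]=[CH:7]\[CH:8]=[CH:6]/[CH3:3])C1`

The pair shown is made of two reactions of a single class: from left to right as drawn, a [1,7]-sigmatropic hydrogen shift each time.

Same in both reactions: an open chain of seven carbons, running C4, C9, C2, C7, C8, C6, C3, with one group on C4. On the left-hand side of each reaction, C4 is a saturated carbon holding H4, and the chain has its double bonds at C9-C2, C7-C8 and C6-C3, with C3 as a methylene end. On the right-hand side of each, the former H4 is bonded to C3, which is now the carbon of a methyl end, and C4 is a doubly bonded carbon of the chain. The right-hand side has three new double bonds, at C4-C9, C2-C7 and C8-C6, and one new bond to hydrogen, H4-C3. Gone from the left-hand side are the H4-C4 bond and the double bonds at C9-C2, C7-C8 and C6-C3, each of which drops to a single bond.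

The one thing changed between the two reactions is the group on C4. The 4-cyanophenyl member has a benzene ring bonded to C4 through one ring carbon, and the cyano group stands on the ring carbon opposite that one. The cyclobutyl member has a four-membered carbon ring bonded to C4 through one ring carbon. On both sides of each reaction the group stands directly on C4, an atom whose bonds change.

Both reaction energies are defined alike: the difference between the reactant and the product, each at its lowest located minimum, with the left-hand side subtracted; reaction energies are ranked with their signs, the more negative being the lower, and not ranked at 1.0 kcal/mol or less apart; the reaction energies compared come from the single level B3LYP-D3(BJ)/def2-SVP, for the gas phase; structures are not part of the comparison: reactants and products are those of B3LYP-D3(BJ)/def2-SVP, and so are the harmonic frequencies; each free energy is that of ideal gases at 1 atm and 298.15 K.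

In electronic energy, -8.0 kcal/mol is computed as the reaction energy of the 4-cyanophenyl member, -3.4 kcal/mol as that of the cyclobutyl member; the difference comes to 4.6 kcal/mol, and the lower value belongs to the 4-cyanophenyl member.

The reaction energies in free energy are -8.0 kcal/mol (the 4-cyanophenyl member) and -4.0 kcal/mol (the cyclobutyl member); the difference comes to 4.0 kcal/mol, and the lower value belongs to the 4-cyanophenyl member.

The difference, the cyclobutyl member's reaction energy less the 4-cyanophenyl member's, is what a formal exchange would cost or give: the cyclobutyl member's reaction forwards together with the 4-cyanophenyl member's backwards.

The shifts from electronic energy to free energy are 0.0 kcal/mol (the 4-cyanophenyl member) and -0.6 kcal/mol (the cyclobutyl member); with its sign, the difference is +4.6 kcal/mol before and +4.0 kcal/mol after the change, 0.6 kcal/mol apart.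

The count for this class covers 140 pairs built from 63 reactions: the median sizes are 0.3 kcal/mol for the shift of a reaction energy and 0.5 kcal/mol for the change of a difference; in eight pairs out of ten the change stays at 0.8 kcal/mol or less; 90 pairs can be ranked in electronic energy, and in free energy the ranking is unchanged in 80, reversed in none and lost, as too close, in 10; that count includes this pair.

If the pair is a new one of this class, carry the difference in electronic energy over unchanged; eight times out of ten the difference in free energy lies within 0.8 kcal/mol of that; of the 90 ranked pairs the ranking survives in 80; for a single reaction energy the median shift, 0.3 kcal/mol, is not above the 0.5 kcal/mol by which a difference changes; the accuracy of the harmonic treatment is not what these counts test.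

Carried over unchanged, this pair's difference would be off by 0.6 kcal/mol, within the 0.8 kcal/mol allowed; the 4-cyanophenyl member stays the lower member, in electronic energy and in free energy.

How often such an estimate holds was counted on some computed cases of the class; for further cases it may hold less often.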